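Two bonds have to be made in `O=[C:3]=[CH:5]Cl.O=[C:4]=[CH:9]C(F)(F)F>>O=[C:3]1[C@@H:5](Cl)[C:4](=O)[C@H:9]1C(F)(F)F`: C5-C4 and C3-C9.

The step drawn here, read from left to right, is a [2+2] cycloaddition of two ketenes to a cyclobutane-1,3-dione.

What are the two molecules on the left? One is chloroketene. Its central carbon, C3, is double-bonded to an oxygen and to C5, and C5 carries one hydrogen and one chlorine. The other is trifluoromethylketene. Its central carbon, C4, is double-bonded to an oxygen and to C9, and C9 carries one hydrogen and the trifluoromethyl group.

What stands on the right? A single molecule with one four-membered ring, all of whose ring atoms are carbon. The ring runs C3, C5, C4, C9 and back to C3. C5 and C9 are drawn as stereocentres, each with a defined configuration.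

What becomes of the bonds between the reacting atoms? No bond is drawn as breaking. C5-C3 drops to a single bond. C9-C4 drops to a single bond. The new bond C5-C4 joins the chlorine-bearing carbon of one ketene to the central carbon of the other. The new bond C3-C9 joins the central carbon of the chloroketene to the carbon bearing the trifluoromethyl group.

The two levels differ in how the energy is computed, not in the structures: the geometries are those of B3LYP-D3(BJ)/def2-SVP; reaction energies are differences between the separate, relaxed molecules of the two sides; the energies are electronic, in the gas phase. At B3LYP/def2-SVP this step's reaction energy is -22.8 kcal/mol; at B3LYP-D3(BJ)/def2-SVP it is -28.3 kcal/mol, a shift of -5.5 kcal/mol. Within the class, over 52 counted steps, shifts run from -7.9 kcal/mol to -5.2 kcal/mol in eight cases of ten, with a median of -7.3 kcal/mol; not among those counted, this step lies inside that span. Given a further step of the class, take 7.3 kcal/mol off its reaction energy at B3LYP/def2-SVP to estimate the one at B3LYP-D3(BJ)/def2-SVP, with a margin of 2.1 kcal/mol, that span's farthest reach from its median; the margin is on the shift between the two levels alone, not on how accurate either level is. Applied to this step, the rule turns -22.8 kcal/mol into -30.1 kcal/mol (less 7.3 kcal/mol); at B3LYP-D3(BJ)/def2-SVP the calculation gives -28.3 kcal/mol; the difference, 1.8 kcal/mol, is inside the margin.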